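`C[S@@:7](=[O:4])[CH2:9][CH2:2]C=O>>C[S:7][OH:4].O=C[CH:2]=[CH2:9]`

`CC(C)O[CH2:2][CH2:9][S@@:7](C)=[O:4]>>CC(C)O[CH:2]=[CH2:9].C[S:7][OH:4]`

Read from left to right, both reactions drawn here are of one class: each is a sulfoxide syn elimination.

What stays the same in both reactions is the sulfoxide and the atoms around it: S7 carries a methyl group, O4 and the methylene carbon C9; C9 is bonded to C2, and C2 carries H2. In the formyl member and in the isopropoxy member, the H2-O4 bond forms, the H2-C2 and C9-S7 bonds break, S7-O4 drops to a single bond, and C2-C9 rises to a double bond. The one group that is changed stands directly on C2, an atom at which a bond breaks: a formyl group in the formyl member, whose reactant is an aldehyde as well as a sulfoxide, and an isopropoxy group, attached through its oxygen, in the isopropoxy member, whose reactant is an ether as well as a sulfoxide. The formyl member yields propenal and the isopropoxy member yields isopropyl vinyl ether; both yield methanesulfenic acid, in which O4 bears the former H2.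

No lower barrier is named where the two lie within 1.0 kcal/mol; the barriers are told in electronic energy, all of them at B3LYP-D3(BJ)/def2-SVP; both media are asked on one set of geometries, optimised in the gas phase; a barrier means, for both members, the height above the reactant at its lowest located minimum.

In the gas phase the barrier is 13.7 kcal/mol for the formyl member and 27.3 kcal/mol for the isopropoxy member; the formyl member's is the lower by 13.6 kcal/mol.

In a conductor-like polarizable continuum model of acetonitrile the calculation gives 15.5 kcal/mol for the formyl member and 29.8 kcal/mol for the isopropoxy member; the formyl member's is the lower by 14.3 kcal/mol.

Set against the gas phase, the conductor-like model of acetonitrile moves the formyl member's barrier by +1.8 kcal/mol and the isopropoxy member's by +2.5 kcal/mol; the gap between the two, counted as the isopropoxy member's barrier less the formyl member's, changes from +13.6 kcal/mol to +14.3 kcal/mol, by 0.7 kcal/mol.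

Over 74 counted pairs, made of 69 reactions of this class, the median size of a barrier's move is 1.8 kcal/mol, that of a gap's move 0.5 kcal/mol; 1.5 kcal/mol or less holds for eight of ten gaps; where the gap is called in the gas phase, in 59 pairs, the order holds in the conductor-like model of acetonitrile in 53, turns in 2 and is too close to call in 4; this pair is among those counted.

For a further pair of this class, the gap in the conductor-like model of acetonitrile is usually found within 1.5 kcal/mol of the gap in the gas phase; a single barrier is another matter: its median move, 1.8 kcal/mol, is at least twice the gap's, 0.5 kcal/mol; these numbers are on the change of medium alone, not on how true the continuum model is.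

For this pair the gap's move is 0.7 kcal/mol: within the 1.5 kcal/mol of eight in ten; the pair's order holds: the formyl member has the lower barrier in the gas phase and in the conductor-like model of acetonitrile.

How often such an estimate holds was counted on some computed cases of the class; for further cases it may hold less often.

A basis as small as def2-SVP describes oxidised sulfur poorly. B3LYP-D3(BJ)/def2-SVP puts the gas-phase barriers too low: on the same geometries ωB97M-V/def2-TZVP gives 22.2 kcal/mol for the formyl member and 40.1 kcal/mol for the isopropoxy member.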